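What did the forecaster have in hand? Two drawn molecules, the bonds that change, and the method to be used; of the energies, lengths and bond orders it had nothing. The structures themselves can be read by anyone: partner A is `COC(=O)[C:4](C#N)=[N+:7]=[N-:8]`, which bears C4, N7 and N8, and partner B is `C[C:5]#[C:2]C#N`, which bears C2 and C5. C4 carries an ester group and a cyano group and is joined to N7, which is joined to the terminal N8. In the alkyne, C2 bears a cyano group and C5 a methyl group. C4-C5 forms and N8-C2 forms, so a five-membered ring closes in the product, the C2-C5 triple bond drops to a double bond, and C4 ends up with four single bonds.

How high would the climb be? The forecaster reasoned that the ester and cyano groups on C4 would drain electron density from the diazo unit and make it a poor donor. It reasoned that the cyano group on C2 would make the alkyne a poor donor as well. With both sides depleted, the orbital match was expected to be mediocre, and the barrier was expected to exceed that of a simple diazo compound adding to an activated alkyne.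

Where would the two new bonds stand at the saddle point? The forecaster argued that the cyano group on C2 should make C5 the electrophilic end of the alkyne. It thought that C4 would remain the more nucleophilic end of the diazo unit. The contact at C4-C5 was therefore expected to be the tighter one and N8-C2 the more open one. For a mismatched pair, the forecaster pictured a transition state around the middle of the path.

What has to be known before any of this can be weighed? To begin with, the geometry of the saddle point, where the reacting atoms form a ring of five atoms. The optimised structure has a C4-C5 distance of 2.21 Å at the transition state. On that carbon-carbon contact, the forecast of 2.15 Å for C4-C5 is 0.06 Å shorter than the calculated value and counts as a hit. The other contact comes out as an N8-C2 distance of 2.20 Å. The forecast of 2.50 Å for N8-C2 is 0.30 Å longer than the calculated value.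

Is this point a true saddle, and how does the path run through it? It carries a single imaginary frequency of 449i cm-1, and the path runs in one stage.

How far has the bonding come there? A convention is needed here: the charges are IAO charges and the bond orders are of Wiberg's kind, in the IAO basis, at B3LYP-D3(BJ)/def2-SVP. Counted that way, C4-C5 has covered 33% of the way to its product bond order at the transition state, and N8-C2 has covered 28% of the way to its product bond order. For the pair, the two forming bonds have made 30% of their change in bond order on average. As to the place of the saddle point on the path, the blind forecast that the transition state would be central does not hold: this is an early transition state.

What does it cost to get there? The energies need their convention too: unless something else is named, an energy here is an electronic energy at ωB97M-V/def2-TZVP on geometries from B3LYP-D3(BJ)/def2-SVP in the gas phase, and a barrier is counted from the complex of the two partners. Counted from separated molecules, the geometry method gives an 18.0 kcal/mol barrier in electronic energy above the separated molecules at B3LYP-D3(BJ)/def2-SVP in the gas phase. The product side is reached with a reaction energy of -31.5 kcal/mol in electronic energy between the minima at the two ends of the path at ωB97M-V/def2-TZVP//B3LYP-D3(BJ)/def2-SVP in the gas phase. The climb itself is computed as a 28.8 kcal/mol barrier in electronic energy above the complex of the two partners at ωB97M-V/def2-TZVP//B3LYP-D3(BJ)/def2-SVP in the gas phase. Against that figure, the blind forecast of 21.0 kcal/mol for the barrier in electronic energy above the complex of the two partners at ωB97M-V/def2-TZVP//B3LYP-D3(BJ)/def2-SVP in the gas phase lies 7.8 kcal/mol under the calculated value.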